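Let us put both reactions on the board and take our time with them: `C[CH2:16][C@H:13]1C[C@H:6]1[CH2:14]O>>C/[CH:16]=[CH:13]/C/[CH:6]=[CH:14]\O.[H][H]` and `[H]/[N:4]=[C:9](\N)C(=C)[CH:7]([OH:5])[CH3:8]>>C=C([C:9](N)([NH2:4])[OH:5])[CH:7]=[CH2:8]`. They share no molecule, and we read each one off its drawing.

We start with the first reaction. What goes in is `C[CH2:16][C@H:13]1C[C@H:6]1[CH2:14]O`, a saturated alcohol built on a three-membered carbon ring. Two neighbouring ring carbons carry the substituents, and the third ring carbon is a plain methylene that bears no label. C13 carries an ethyl group whose methylene carbon is C16, and H16 is one of the hydrogens on C16. C6 carries a hydroxymethyl group whose carbon is C14, and H14 is one of the hydrogens on C14. Now we follow the bonds. The ring bond C13-C6 breaks; the small ring opens, and its unlabelled methylene remains the link between C13 and C6. On the ethyl side C16-H16 breaks, and C16-C13 rises to a double bond. On the alcohol side C14-H14 breaks, and C6-C14 rises to a double bond. The two freed hydrogens find each other: H16-H14 forms. That is one bond formed and three broken. Going round, H16, C16, C13, C6, C14 and H14 are the reacting atoms, and at the transition state they form a ring of six atoms. What is there at the end? There is an open chain, `C/[CH:16]=[CH:13]/C/[CH:6]=[CH:14]\O`, with two carbon-carbon double bonds kept apart by the former ring methylene and with the hydroxyl group standing directly on the doubly bonded C14. Beside it is a molecule of dihydrogen, `[H][H]`. How high is the climb to that saddle point?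

The level is ωB97M-V/def2-TZVP on geometries from B3LYP-D3(BJ)/def2-SVP in the gas phase throughout; each barrier is counted from the minimum at the reactant end of the path. Temperature 298.15 K; zero-point and thermal terms from the frequencies at B3LYP-D3(BJ)/def2-SVP. The barrier of the first reaction, kind by kind, in kcal/mol: 72.1 (electronic energy), 65.6 (with zero-point energy), 65.7 (enthalpy), 65.1 (free energy, harmonic, 1 atm), 65.4 (free energy, low modes after Grimme, 1 M).

Now the second reaction. What goes in is `[H]/[N:4]=[C:9](\N)C(=C)[CH:7]([OH:5])[CH3:8]`. In its middle is a carbon doubly bonded to a terminal methylene group; this alkene bears no label and is drawn the same on both sides of the arrow. That carbon holds two arms. One arm is an amidine: C9 is doubly bonded to the imine nitrogen N4 and singly bonded to an amino group. The other arm is a secondary alcohol: C7 carries the hydroxyl oxygen O5 and the methyl carbon C8, and H8 is one of the methyl hydrogens. We follow the bonds again. C7-O5 breaks and C9-O5 forms, which moves the hydroxyl group from one arm to the other. C8-H8 breaks and N4-H8 forms, which turns the imine nitrogen into an amino nitrogen. Along with this, C7-C8 rises to a double bond and C9-N4 drops to a single bond. That is two bonds formed and two broken. H8, N4, C9, O5, C7 and C8 are the reacting atoms, and at the transition state they form a ring of six atoms. What comes out is one molecule, `C=C([C:9](N)([NH2:4])[OH:5])[CH:7]=[CH2:8]`. In it C9 is a saturated carbon with two amino groups and a hydroxyl group, and C7 and C8 make up a vinyl group next to the untouched methylene alkene.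

The barrier of the second reaction, kind by kind, in kcal/mol: 72.6 (electronic energy), 69.2 (with zero-point energy), 69.1 (enthalpy), 69.8 (free energy, harmonic, 1 atm), 69.5 (free energy, low modes after Grimme, 1 M).

Side by side, the first reaction turns one molecule into two, the second reaction one into one; in both a hydrogen is among the atoms whose bonds form or break. What else do the drawings tell us? In both, the reacting atoms form a ring of six atoms at the transition state, and in both an alcohol goes in. In the first reaction every heavy atom of that ring is carbon, and two of its members are hydrogens that end bonded to each other. In the second reaction the ring holds a nitrogen and an oxygen beside three carbons, and its single hydrogen passes from carbon to nitrogen. The first opens a small carbon ring and leaves its oxygen on the carbon where it was; the second moves its hydroxyl group from one carbon to another. The first makes two double bonds from a saturated skeleton; the second makes one carbon-carbon double bond and gives up a carbon-nitrogen double bond. The two differ in many ways, and we keep that in mind while we set the numbers next to each other.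

What does zero-point energy do to each barrier? In the calculation, adding zero-point energy moves the first reaction's barrier by -6.5 kcal/mol and the second reaction's by -3.4 kcal/mol: the first reaction's step is the lower by 3.1 kcal/mol. And the step from enthalpy to free energy? By the computed frequencies, from enthalpy to free energy (harmonic, 1 atm) the second reaction's barrier shifts by +0.7 kcal/mol and the first reaction's by -0.6 kcal/mol; 1.3 kcal/mol lies between the two steps, and the higher one is the second reaction's. Where do these zero-point steps stand among other computed reactions of their own kind? Against that background, the first reaction's zero-point step, -6.5 kcal/mol, lies below the first tenth of the 1,588 computed reactions in which one molecule ends as more: median -4.2 kcal/mol, first and last tenth -6.1 kcal/mol and -2.3 kcal/mol. Among the 5,363 computed reactions in which one molecule stays one the zero-point step has a median of -2.2 kcal/mol and its first and last tenth at -3.9 kcal/mol and -0.9 kcal/mol: the second reaction's, -3.4 kcal/mol, lies between these two tenths. The fifth kind of energy changes the standard state. Moving the standard state from 1 atm to 1 M leaves both free-energy barriers as they are: in each reaction one species goes in and one saddle point comes out. Where does the walk leave the two barriers next to each other? At its two ends, in electronic energy the two barriers lie within 1.0 kcal/mol of each other; in free energy (low modes after Grimme, 1 M) the second reaction's is the higher by 4.1 kcal/mol. And how often does a pair of this kind behave this way? The zero-point step is the lower for the reaction whose molecule ends as more, as in 73 of 100 pairs of this kind.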